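On seeing `C[C:8](=O)[NH:2]C[C:1](C)=[C:6]=O`, the forecaster thought of an acyl migration joined to a ring closure. The molecule carries an acetamide nitrogen, N2, linked through a methylene group to a ketene that bears a methyl group on C1. In the product `C[C:8](=O)[C@@:1]1(C)C[NH:2][C:6]1=O` a ring of four atoms has closed, and the acetyl group stands on the quaternary ring carbon. As drawn, N2-C6 forms, C8-C1 forms and N2-C8 breaks.

Which part would be costly? The forecaster reasoned that the addition of nitrogen to the central ketene carbon should be the easy part. The shift of the acetyl group from nitrogen to carbon was expected to be the hard part. The forecaster pictured the acetyl carbon bridging the two atoms in a tight arrangement. It reasoned that cleaving a stabilised amide bond would cost energy, while it thought that the new lactam amide and the new carbon-carbon bond would pay some of it back. From this the forecaster expected a high barrier for a single step.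

What should the saddle point look like? The forecaster reasoned that the acyl transfer would run behind the attack of nitrogen on the ketene. The amide bond was expected to be stretched but still present. The new carbon-carbon bond should still be long and only partly made. The forecaster concluded that the transition state would be central.

Now the calculated geometry. The reacting atoms form a ring of four atoms at the saddle point, which has a single imaginary frequency of 467i cm-1. The optimised structure shows N2-C8 measuring 1.84 Å at the transition state, against N2-C8 measuring 1.37 Å at the reactant end of the path. On this amide bond, the blind forecast of 1.85 Å for N2-C8 at the transition state is 0.01 Å longer than the calculated value and counts as a hit.

How long is the bond that carries the acetyl group to its new place? The calculation finds C8-C1 measuring 2.20 Å, and the same bond ends as C8-C1 measuring 1.53 Å at the product end of the path. The blind forecast of 2.15 Å for C8-C1 at the transition state is 0.05 Å shorter than the calculated value and counts as a hit.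

The ring-closing bond comes next. At the saddle point there is N2-C6 measuring 1.56 Å. In the motion along the imaginary mode, N2-C8 makes up 60% of the stretching of the three forming and breaking bonds in the imaginary mode, and N2-C6 makes up 9% of the stretching of the three forming and breaking bonds in the imaginary mode.

How far have the bonds come? A word on the measures: the bond orders are of Wiberg's kind, in the IAO basis and the charges are IAO charges, at B3LYP-D3(BJ)/def2-SVP. By these measures N2-C6 has covered 64% of the way to its product bond order at the transition state, N2-C8 has covered 59% of the way to its product bond order, and C8-C1 has covered 37% of the way to its product bond order. For the two bonds at nitrogen, at the transition state, N2-C6 and N2-C8 are about equally far along. For the acetyl transfer itself, at the transition state, C8-C1 is less advanced than N2-C8. The ketene bond is found as C1-C6 with a bond order of 1.19 at the transition state. On average the three forming and breaking bonds stand at 53% of their change in bond order. As to where the saddle point lies on the path, the blind forecast that the transition state would be central holds: this is a central transition state.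

How high is the climb? The convention comes before the number: unless something else is named, an energy here is an electronic energy at ωB97M-V/def2-TZVP on geometries from B3LYP-D3(BJ)/def2-SVP in the gas phase, and a barrier is counted from the minimum at the reactant end of the path. The two ends of the path are separated by a -7.0 kcal/mol reaction energy in electronic energy between the minima at the two ends of the path at ωB97M-V/def2-TZVP//B3LYP-D3(BJ)/def2-SVP in the gas phase. Between them the computed path passes over a 59.5 kcal/mol barrier in electronic energy above the minimum at the reactant end of the path at ωB97M-V/def2-TZVP//B3LYP-D3(BJ)/def2-SVP in the gas phase. Regarding this height, the blind forecast of 38.0 kcal/mol for the barrier in electronic energy above the minimum at the reactant end of the path at ωB97M-V/def2-TZVP//B3LYP-D3(BJ)/def2-SVP in the gas phase lies 21.5 kcal/mol under the calculated value.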